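Bonds to make and break come first, and the drawing has them: `[F:7][C:3][F:9].CC(C)C(C)(C)[C:8]#[CH:5]>>CC(C)C(C)(C)[C:8]1=[CH:5][C@@:3]1([F:7])[F:9]`. The step drawn here, read from left to right, is an addition of a singlet carbene to an alkyne (a cyclopropene forms). Two bonds form, C3-C5 and C3-C8, and both start at C3. No bond is gone on the product side. C5-C8 drops to a double bond: it is triple in the alkyne and double in the product. The left side holds two molecules. One is difluorocarbene, where C3 is a neutral carbon with just two bonds, one each to the fluorines F7 and F9. The other is a terminal alkyne with C5 as its open end, carrying one hydrogen, and C8 as its inner carbon. C8 bears a quaternary carbon, and that carbon carries two methyl groups and an isopropyl group. The right side holds one molecule, the cyclopropene, whose ring atoms are C3, C5 and C8. C3 comes into the ring from the carbene; C5 and C8 both come from the alkyne. C3 now has four single bonds, and F7 and F9 make it the ring's difluoro carbon. Energies, geometries and harmonic frequencies alike come from B3LYP-D3(BJ)/def2-SVP, gas phase; a reaction energy here is the product side's energy less the reactant side's, taken between the separate, relaxed molecules of the two sides; the class is one in which two molecules become one; 298.15 K, every species an ideal gas at 1 atm. This step has an electronic reaction energy of -59.0 kcal/mol; in free energy it stands at -43.1 kcal/mol: a correction of +15.9 kcal/mol. The entropy term alone comes to +12.9 kcal/mol: the product is one molecule where two moved and turned freely, and that motion is now vibration; the rest of the correction, +3.0 kcal/mol, is zero-point energy and thermal enthalpy. Over 22,021 computed steps of every class in which two molecules become one (up to 28 non-hydrogen atoms), the corrections centre on a median of +18.1 kcal/mol, with four in five between +16.1 kcal/mol and +19.7 kcal/mol; where no class is known, add 18.1 kcal/mol to the electronic reaction energy and keep a margin of 2.0 kcal/mol. The margin is too narrow for some kinds of joining, though, whose correction is only about 15 kcal/mol. Among 239 counted steps of this class the median correction is +16.0 kcal/mol; +15.2 kcal/mol to +16.9 kcal/mol holds four in five; this step's own correction lies inside that range. The reaction energy in free energy of a further step of this class is estimated by its electronic reaction energy plus 16.0 kcal/mol, the margin being 0.9 kcal/mol, that range's farthest reach from its median; it is the correction's spread that the margin measures: how accurate the reaction energy is at this level is another matter. Worked on this step, the rule by the count of molecules gives -40.9 kcal/mol; computed: -43.1 kcal/mol; 2.2 kcal/mol apart, outside the count's margin of 2.0 kcal/mol. The class's rule yields -59.0 kcal/mol plus 16.0 kcal/mol, that is -43.0 kcal/mol, and leaves 0.1 kcal/mol to the computed -43.1 kcal/mol: inside the class's margin of 0.9 kcal/mol; of the two the class's rule lands nearer. B3LYP-D3(BJ)/def2-SVP puts this step's electronic reaction energy too low: on the same geometries ωB97M-V/def2-TZVP gives -51.3 kcal/mol.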